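`[CH2:1]=[N+:3]=[N-:6].CC(C)(C)O[CH:2]=[C:4](C)C>>CC(C)(C)O[C@H:2]1[CH2:1][N:3]=[N:6][C:4]1(C)C`

`[CH2:1]=[N+:3]=[N-:6].COC(OC)[CH:2]=[C:4](C)C>>COC(OC)[C@@H:2]1[CH2:1][N:3]=[N:6][C:4]1(C)C`

Read from left to right, both reactions drawn here are of one class: each is a 1,3-dipolar cycloaddition of a diazo compound to an alkene.

Common to the tert-butoxy member and the dimethoxymethyl member is the diazomethane partner, a chain of three atoms: C1 is a methylene end, N3 the central nitrogen with a formal positive charge, and N6 the terminal nitrogen with a formal negative charge. Also common is the alkene core, in which C2 carries one hydrogen and is doubly bonded to C4, and C4 carries two methyl groups. The drawn changes are the same in both members. C1-C2 forms and N6-C4 forms, joining the ends of the chain to the two alkene carbons. C1-N3 drops to a single bond, and C2-C4 drops to a single bond. The group that differs stands on C2, an atom that gains a bond in the reaction. In the tert-butoxy member, C2 carries the ether oxygen of that group directly. In the dimethoxymethyl member, C2 carries an acetal carbon with two methoxy groups and one hydrogen, which places each oxygen two bonds from C2. Each product is a neutral ring of five atoms, running C1, C2, C4, N6, N3, with a double bond between the two nitrogens, two methyl groups on C4 and the varied group on C2.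

Which barrier is the lower is said only for gaps over 1.0 kcal/mol; both levels use one set of geometries, optimised at B3LYP-D3(BJ)/def2-SVP; the two barriers have the same kind of zero: the separated molecules; electronic energy and the gas phase apply to every barrier here.

The tert-butoxy member comes to a barrier of 17.4 kcal/mol at B3LYP-D3(BJ)/def2-SVP, the dimethoxymethyl member to one of 13.8 kcal/mol; the dimethoxymethyl member's is the lower by 3.6 kcal/mol.

The barriers at ωB97M-V/def2-TZVP are 20.9 kcal/mol for the tert-butoxy member and 17.7 kcal/mol for the dimethoxymethyl member; the gap is 3.2 kcal/mol, and the lower barrier is the dimethoxymethyl member's.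

With the change of level the tert-butoxy member's barrier moves by +3.5 kcal/mol and the dimethoxymethyl member's by +3.9 kcal/mol: the gap (the dimethoxymethyl member's barrier less the tert-butoxy member's) goes from -3.6 kcal/mol to -3.2 kcal/mol and so moves by 0.4 kcal/mol.

With 144 pairs of 164 reactions of this class counted, by size, the median move is 3.6 kcal/mol for a barrier and 0.4 kcal/mol for a gap, and eight gaps of ten move by 0.7 kcal/mol or less; 120 of the pairs have a gap that is called at B3LYP-D3(BJ)/def2-SVP: at ωB97M-V/def2-TZVP the order is kept in 115 of these, turned round in none and too close to call in 5; this pair is among those counted.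

Should a further pair of this class come up, carry the gap over from B3LYP-D3(BJ)/def2-SVP to ωB97M-V/def2-TZVP unchanged and allow 0.7 kcal/mol, which covers eight cases of ten; a single barrier is another matter: its median move, 3.6 kcal/mol, is at least twice the gap's, 0.4 kcal/mol; what is counted is what the change of level does to a pair's gap, not the error of either level.

For this pair the gap's move is 0.4 kcal/mol: within the 0.7 kcal/mol that covers eight cases of ten; the order of the two holds, with the dimethoxymethyl member the lower at B3LYP-D3(BJ)/def2-SVP as at ωB97M-V/def2-TZVP.

How often such an estimate holds was counted on some computed cases of the class; for further cases it may hold less often.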